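A: Start from the drawing, `[H]/[N:2]=[C:1](N)/[N:3]=[C:6](/C)[CH2:7]C`. C1 carries an amino group, the imine nitrogen N2 with its hydrogen, and N3. N3 is doubly bonded to C6, and C6 holds a methyl group and the methylene C7, which bears a methyl group of its own.

B: And on the other side of the arrow?

A: `C[C-:6]=[N+:3]=[C:1](N)[NH:2][CH2:7]C`. The ethyl group now sits on N2. C6 keeps only its methyl group and N3, with a formal negative charge on C6 and a formal positive charge on N3.

B: So which bonds have to change?

A: C7-C6 breaks and C7-N2 forms, in the same step. As drawn, C1-N2 drops to a single bond and C1-N3 rises to a double bond. The ethyl group travels from carbon to nitrogen across the C1 and N3 bridge.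

B: A neutral reactant turns into a product drawn with separated formal charges. How high is the saddle point, and from where is it counted?

A: The convention comes before any number: what follows is electronic energy at B3LYP-D3(BJ)/def2-SVP in the gas phase wherever nothing else is named, with each barrier counted from the minimum at the reactant end of the path. The saddle point and the minima on both sides were optimised at that level, and every other level is a single point on those structures.

B: Then how much does the number depend on the level named beside it? Take the shifts, one level after the other.

A: For the migration of C7, going from B3LYP-D3(BJ)/def2-SVP to M06-2X/def2-TZVP//B3LYP-D3(BJ)/def2-SVP, in electronic energy in the gas phase, raises the barrier, counted from the minimum at the reactant end of the path, by 6.4 kcal/mol.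

B: And the remaining level?

A: Here going from B3LYP-D3(BJ)/def2-SVP to ωB97M-V/def2-TZVP//B3LYP-D3(BJ)/def2-SVP, in electronic energy in the gas phase, raises the barrier, counted from the minimum at the reactant end of the path, by 5.5 kcal/mol.

B: Now the barriers themselves, in the same order of levels.

A: For this ethyl shift, the barrier in electronic energy above the minimum at the reactant end of the path in the gas phase, always with the saddle point and the minima on both sides as optimised at B3LYP-D3(BJ)/def2-SVP, comes to 91.6 kcal/mol at B3LYP-D3(BJ)/def2-SVP, 98.1 kcal/mol at M06-2X/def2-TZVP and 97.2 kcal/mol at ωB97M-V/def2-TZVP.

B: What about the energy of the product side against the reactant side, again starting at the geometry's own level?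

A: The calculation finds a 43.7 kcal/mol reaction energy in electronic energy between the minima at the two ends of the path at B3LYP-D3(BJ)/def2-SVP in the gas phase.

B: Next level.

A: There the step has a 46.6 kcal/mol reaction energy in electronic energy between the minima at the two ends of the path at M06-2X/def2-TZVP//B3LYP-D3(BJ)/def2-SVP in the gas phase.

B: And the third?

A: The single points yield a 48.4 kcal/mol reaction energy in electronic energy between the minima at the two ends of the path at ωB97M-V/def2-TZVP//B3LYP-D3(BJ)/def2-SVP in the gas phase.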